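Here is today's step, and you get it the way the forecaster got it, as bare structures with labels on the reacting atoms: `O=C1CC[N+:1](=[CH2:2])[N-:9]1.C[C:7]#[C:3]c1c(F)c(F)c(F)c(F)c1F>>C[C:7]1=[C:3](c2c(F)c(F)c(F)c(F)c2F)[CH2:2][N:1]2CCC(=O)[N:9]21`. The forecaster thought at once that C2 and N9 would be the two ends of a dipole. As drawn, from left to right, this step is a 1,3-dipolar cycloaddition of an azomethine imine to an alkyne. Partner A is `[CH2:2]=[N+:1]1CCC(=O)[N-:9]1`, which bears N1, C2 and N9, and partner B is `C[C:7]#[C:3]c1c(F)c(F)c(F)c(F)c1F`, which bears C3 and C7.

Before you reason, read the drawing with me. Partner A carries a five-membered ring with a carbonyl group in it. N1 stands in that ring with a formal positive charge and a double bond out to C2, the methylene end. N9 is its neighbour in the ring, bears the formal negative charge and is joined to the carbonyl carbon. Partner B is an alkyne: C7 carries a methyl group and C3 carries a pentafluorophenyl ring. Which bonds must change? C2-C3 forms and N9-C7 forms, so a new ring closes across the alkyne. C2-N1 drops to a single bond, and C3-C7 goes from a triple bond in partner B to a double bond in the product.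

Now put yourself where the forecaster stood. What do those structures promise? The forecaster reasoned that the pentafluorophenyl group would pull down the acceptor orbital of the alkyne. It reasoned that the dipole would then be the nucleophilic partner, but mistakenly placed the donor character mainly on C2; in an azomethine imine the nucleophilic end is the terminal nitrogen, here N9. Which new bond should run ahead? The forecaster expected C2-C3 to be the more advanced bond at the transition state. It thought that N9-C7 would trail, since the nitrogen end, which it took to be softer and, by the same mistake, less nucleophilic, would meet the methyl-bearing carbon there. The forecaster argued that the methyl group on C7 should add a mild reluctance at that end.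

And the height of the climb? The forecaster reasoned that the perfluorinated ring would have to twist somewhat, at a small cost. It concluded that this cost and a stabilized cyclic dipole should keep the barrier from being very low. What should the saddle point look like? The forecaster judged that the two forming distances would be neither very long nor close to bonding. It concluded that the transition state should be central.

Now to the calculation, beginning with its conventions. Unless the sentence names something else, read every energy as electronic energy with zero-point energy at PBE0-D3(BJ)/def2-TZVP on geometries from B3LYP-D3(BJ)/def2-SVP in the gas phase and every barrier as measured from the complex of the two partners. What does the whole step deliver from one end to the other? You meet a reaction energy of -49.8 kcal/mol at PBE0-D3(BJ)/def2-TZVP//B3LYP-D3(BJ)/def2-SVP in the gas phase, in electronic energy with zero-point energy, between the minima at the two ends of the path. Next, how does the surrounding medium touch the climb? At B3LYP-D3(BJ)/def2-SVP, in electronic energy, a conductor-like polarizable continuum model of toluene in place of the gas phase raises the barrier, counted from the complex of the two partners, by 1.2 kcal/mol. At B3LYP-D3(BJ)/def2-SVP, in electronic energy, a conductor-like polarizable continuum model of acetonitrile in place of the gas phase raises the barrier, counted from the complex of the two partners, by 2.4 kcal/mol. And the climb itself, level by level? Keeping the structures of the saddle point and of the minima on both sides as B3LYP-D3(BJ)/def2-SVP gave them, the barrier in electronic energy with zero-point energy above the complex of the two partners in the gas phase is 16.4 kcal/mol at B3LYP-D3(BJ)/def2-SVP, 15.6 kcal/mol at B3LYP-D3(BJ)/6-31G(d), 17.8 kcal/mol at B3LYP-D3(BJ)/def2-TZVP, 16.5 kcal/mol at M06-2X/6-31G(d) and 15.1 kcal/mol at PBE0-D3(BJ)/def2-TZVP. The blind forecast of 17.0 kcal/mol for the barrier in electronic energy with zero-point energy above the complex of the two partners at PBE0-D3(BJ)/def2-TZVP//B3LYP-D3(BJ)/def2-SVP in the gas phase lies 1.9 kcal/mol over the calculated value and counts as a hit.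

Where does that climb crest? The crest is a saddle point with a single imaginary frequency of 362i cm-1, and the path runs in one stage. How tight are the new contacts there? For C2-C3 the optimised structure has a C2-C3 distance of 2.19 Å at the transition state. The forecast of 2.22 Å for C2-C3 is 0.03 Å longer than the calculated value and counts as a hit. At the other end of the path you find a C2-C3 distance of 1.52 Å at the product end of the path. Now look at the second new bond. Here the saddle point has an N9-C7 distance of 2.23 Å at the transition state. The forecast of 2.52 Å for N9-C7 is 0.29 Å longer than the calculated value. The product end brings an N9-C7 distance of 1.39 Å at the product end of the path.

Which bond stretches in the imaginary mode? Of the stretching of the two forming bonds in the imaginary mode, C2-C3 makes up 68%, and of the stretching of the two forming bonds in the imaginary mode, N9-C7 makes up 32%.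

Now turn from distances to bond orders and charges. The charges are IAO charges and the bond orders are of Wiberg's kind, in the IAO basis, at B3LYP-D3(BJ)/def2-SVP. Start with the two new bonds: the bond order of C2-C3 at the transition state, 0.32, and that of N9-C7, 0.28, are about the same. The two bonds that give up order show a bond order of 1.41 for C2-N1 at the transition state and a bond order of 2.36 for C3-C7. And how much charge has crossed between the partners at that point? Partner A has given up 0.06 e of charge at the transition state, and partner B has taken up 0.06 e of charge at the transition state. How far have the new bonds come? C2-C3 has made 32% of its change in bond order at the transition state, and N9-C7 has made 26% of its change in bond order. The two forming bonds have made 29% of their change in bond order on average. Finally, the look of the saddle point: the blind forecast that the transition state would be central does not hold: the transition state is early.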